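A: Every bond at issue carries its labels in `CO[C:4]1=[C:8](C=O)[C@H:7]2CC[C@@H:6]1[C:1]2=[O:2]>>CO[C:4]1=[CH:6]CC[CH:7]=[C:8]1C=O.[C-:1]#[O+:2]`. C7-C1 and C6-C1 break, and no bond forms between atoms that were apart.

B: What happens to the bonds that stay?

A: C7-C8 rises to a double bond. C4-C6 rises to a double bond as well. C8-C4 drops to a single bond. C1-O2, the carbonyl double bond of the ketone, ends as the triple bond of the departing carbon monoxide.

B: Read the starting structure for me. What is C1 joined to?

A: C1 is the one-atom bridge of the ring system, bonded to the bridgeheads C6 and C7 and carrying O2. C4 and C8 make up a two-carbon bridge with a double bond; C4 bears the methoxy group and C8 the formyl group. The other two-carbon bridge consists of two methylene units.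

B: So with the one-atom bridge gone, a six-membered ring remains?

A: Yes. C4, C8, C7, C6 and the two methylene carbons make the ring, and C4-C6 and C7-C8 are its double bonds. As drawn, from left to right, this step is a cheletropic loss of carbon monoxide from a cyclic ketone to a diene.

B: Where were the structures found?

A: The saddle point and the minima on both sides were optimised at B3LYP-D3(BJ)/def2-SVP. Every other level here is a single point on those geometries.

B: Then three questions are open. How high is the saddle point at the geometry's own level? What does each single point give? And how far does each one stand from the first number?

A: One convention comes ahead of the numbers: energies are given in electronic energy at B3LYP-D3(BJ)/def2-SVP in the gas phase, unless something else is named, and a barrier is counted from the reactant at its lowest located minimum. For this saddle point the calculation gives a barrier of 35.2 kcal/mol in electronic energy above the reactant at its lowest located minimum at B3LYP-D3(BJ)/def2-SVP in the gas phase.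

B: And the first single point?

A: That one yields a barrier of 33.8 kcal/mol in electronic energy above the reactant at its lowest located minimum at M06-2X/def2-TZVP//B3LYP-D3(BJ)/def2-SVP in the gas phase.

B: The second?

A: Here the saddle point comes out with a barrier of 36.8 kcal/mol in electronic energy above the reactant at its lowest located minimum at ωB97M-V/def2-TZVP//B3LYP-D3(BJ)/def2-SVP in the gas phase.

B: And the third?

A: The third single point carries a barrier of 42.5 kcal/mol in electronic energy above the reactant at its lowest located minimum at ωB97X-D/def2-SVP//B3LYP-D3(BJ)/def2-SVP in the gas phase.

B: Now the two sides of the step. What separates the ketone from its products?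

A: The computed answer is a reaction energy in electronic energy between the separate, relaxed molecules of the two sides at B3LYP-D3(BJ)/def2-SVP in the gas phase that comes to 12.8 kcal/mol.

B: And the single points, in the same order?

A: The first has a reaction energy in electronic energy between the separate, relaxed molecules of the two sides at M06-2X/def2-TZVP//B3LYP-D3(BJ)/def2-SVP in the gas phase that comes to 4.8 kcal/mol. The second has a reaction energy in electronic energy between the separate, relaxed molecules of the two sides at ωB97M-V/def2-TZVP//B3LYP-D3(BJ)/def2-SVP in the gas phase that comes to 7.5 kcal/mol. The third has a reaction energy in electronic energy between the separate, relaxed molecules of the two sides at ωB97X-D/def2-SVP//B3LYP-D3(BJ)/def2-SVP in the gas phase that comes to 15.7 kcal/mol.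

B: Back to the saddle point, then. How far does each single point stand from the geometry's own level?

A: Take them in the same order. Going from B3LYP-D3(BJ)/def2-SVP to M06-2X/def2-TZVP//B3LYP-D3(BJ)/def2-SVP, in electronic energy in the gas phase, lowers the barrier, counted from the reactant at its lowest located minimum, by 1.4 kcal/mol.

B: The second?

A: Going from B3LYP-D3(BJ)/def2-SVP to ωB97M-V/def2-TZVP//B3LYP-D3(BJ)/def2-SVP, in electronic energy in the gas phase, raises the barrier, counted from the reactant at its lowest located minimum, by 1.6 kcal/mol.

B: And the third?

A: Going from B3LYP-D3(BJ)/def2-SVP to ωB97X-D/def2-SVP//B3LYP-D3(BJ)/def2-SVP, in electronic energy in the gas phase, raises the barrier, counted from the reactant at its lowest located minimum, by 7.3 kcal/mol.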